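`C/[CH:7]=[CH:4]/C.Fc1c(F)c(F)c([C:9](=[O:10])[O:8][OH:6])c(F)c1F`

Same in both reactions: the partner `O=C(OO)c1c(F)c(F)c(F)c(F)c1F`, the alkene carbons C7 and C4, and the methyl group on C7. Drawn for the methyl member, the whole reaction is `C/[CH:7]=[CH:4]/C.Fc1c(F)c(F)c([C:9](=[O:10])[O:8][OH:6])c(F)c1F>>C[C@@H:7]1[C@@H:4](C)[O:6]1.Fc1c(F)c(F)c([C:9]([OH:10])=[O:8])c(F)c1F`. O6 leaves O8 and ends up bonded to both alkene carbons, so C7-O6 and C4-O6 form and O6-O8 breaks. C7-C4 drops to a single bond. H6 moves over in the same step: O6-H6 breaks and H6-O10 forms. On the acid side, C9-O10 drops to a single bond and O8-C9 rises to a double bond.

One thing differs: the group on C4. It is a methyl group in `C/[CH:7]=[CH:4]/C` and a bromine atom in `C/[CH:7]=[CH:4]/Br`. C4 takes on a new bond in this reaction, so the change sits right on a reacting atom, and C7 is its neighbour. Open questions for these notes: how high is the barrier in each member? What happens at C4-O6, at C7-O6, at O6-O8 and at the moving hydrogen?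

Note on the energies: the level is ωB97M-V/def2-TZVP//B3LYP-D3(BJ)/def2-SVP in the gas phase, the energies are given in electronic energy and a barrier is counted from the separated molecules, unless something else is named. From the methyl member to the bromo member the barrier in electronic energy above the separated molecules at ωB97M-V/def2-TZVP//B3LYP-D3(BJ)/def2-SVP in the gas phase goes up by 5.9 kcal/mol, from 17.0 kcal/mol to 22.9 kcal/mol.

Now each transition state, bond by bond. For reading these, by bond order is meant the Wiberg bond order in the IAO basis, by charge the IAO charge, at B3LYP-D3(BJ)/def2-SVP. The group stands on C4. The bond to ask about next is C4-O6. C4-O6 at the transition state of the bromo member, 2.24 Å, is longer than that bond at the transition state of the methyl member, 2.15 Å. Then the neighbouring carbon and its new bond, C7-O6. C7-O6 at the transition state of the bromo member, 1.96 Å, is shorter than that bond at the transition state of the methyl member, 2.13 Å. Which of the two new bonds has come further in each member? C7-O6 and C4-O6 are about equally far along at the transition state of the methyl member, while C7-O6 is further along than C4-O6 at the transition state of the bromo member.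

Next the peroxide bond, O6-O8, where the calculation has an O6-O8 distance of 1.80 Å at the transition state of the methyl member and an O6-O8 distance of 1.83 Å at the transition state of the bromo member. Within each member, at the transition state of the methyl member, H6-O10 is less advanced than O6-O8, and at the transition state of the bromo member, O6-O8 is further along than C4-O6.

Then the moving hydrogen. The optimised structures have an H6-O10 distance of 1.70 Å at the transition state of the methyl member and an H6-O10 distance of 1.67 Å at the transition state of the bromo member. At the transition state of the methyl member, O6-H6 is less advanced than C7-O6, and C7-O6 is further along than O6-H6 at the transition state of the bromo member. The two members are about the same in the O6-H6 distance, the charge on O6, the charge on H6, the charge on O8 and the charge on O10, all at the transition state.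

Back to the atom that carries the changed group, for its charge. The charge on C4 at the transition state of the methyl member, -0.04 e, is more positive than that at the transition state of the bromo member, -0.16 e. As for position on the path, the transition state is early in both members. At the product end, the reaction energy in electronic energy between the separate, relaxed molecules of the two sides at ωB97M-V/def2-TZVP//B3LYP-D3(BJ)/def2-SVP in the gas phase for the methyl member, -53.7 kcal/mol, and that for the bromo member, -52.8 kcal/mol, are about the same.

And the C7-O6 distance at the transition state, does it go with the barrier here?

In this pair the lower barrier in electronic energy above the separated molecules at ωB97M-V/def2-TZVP//B3LYP-D3(BJ)/def2-SVP in the gas phase goes with the longer C7-O6 distance at the transition state.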